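`[H]/N=[C:1](\[N:3]=[CH:4]\C(C)O)[CH3:6]`

At the reacting atoms the drawing shows these groups: C6 is the carbon of a methyl group on C1, and C4 bears one hydrogen and a carbon that holds a hydroxyl group and a further methyl group: `[H]/N=[C:1](\[N:3]=[CH:4]\C(C)O)[CH3:6]>>[H]/N=[C:1](\[NH+:3]=[CH:4]\[C@H](C)O)[CH2-:6]`. A hydrogen-nitrogen bond forms and a carbon-hydrogen bond breaks: this pattern the step shares with the other members of its class, steps that start from one molecule, all from two public data sets, all recomputed at one level. For the class it counts which bonds change and which of them share an atom, nothing else in the molecule; no member has more than 9 non-hydrogen atoms. The reactant is a neutral open chain with no formal charge on any atom. C1 has three neighbours: the methyl carbon C6, N3, and a terminal nitrogen that is double-bonded to C1 and bears one hydrogen. N3 bears no hydrogen in the reactant; it is joined to C1 by a single bond and to C4 by a double bond. The two carbon-nitrogen double bonds thus lie in a chain of four atoms: the terminal nitrogen, C1, N3 and C4. C6 carries three hydrogens, H6 among them. C6 and N3 are both bonded to C1, so H6 is exchanged between two atoms that share one neighbour. In this step C6-H6 breaks and N3-H6 forms. What is new in the product is the N3-H6 bond, a formal positive charge on N3, and a methylene end at C6 with a formal negative charge. In this class one molecule passes through the saddle point; level, geometries and harmonic frequencies: B3LYP-D3(BJ)/def2-SVP, gas phase; both barriers count from the minimum at the reactant end of the path. No vibration is ever at rest; what all of them keep at absolute zero is the zero-point energy, and its change enters the barrier. -3.7 kcal/mol: that is the correction of this step, whose barrier is 66.9 kcal/mol in electronic energy and 63.2 kcal/mol with zero-point energy. 197 of this class's steps give a median correction of -3.7 kcal/mol; their middle four fifths span -4.3 kcal/mol to -3.2 kcal/mol; the step told here lies inside that range. With only the electronic barrier of a further step in hand: take off 3.7 kcal/mol, keep 0.6 kcal/mol as margin; at least four of five counted steps lay inside. Checked on this step itself: 63.2 kcal/mol from the rule, 63.2 kcal/mol from the calculation, a distance of 0.0 kcal/mol, inside the margin.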